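The question: for the step `COC(=O)[C:6]1=[CH:8][C@H:9]2C[C@](C)(C=O)[C@@H:4]1[O:7][C:5]2=O>>COC(=O)[C:6]1=[CH:4][C@@](C)(C=O)C[CH:9]=[CH:8]1.O=[C:5]=[O:7]`, how high is the barrier, how long are the two breaking bonds at the transition state, and what does that transition state look like?

The forecaster saw only the structures, the bonds that change, the level and the medium, and it saw no number of the calculation. The structure on the left has a six-membered carbocycle that runs through C4, C6, C8 and C9, then a methylene carbon, then a quaternary carbon bearing a methyl group and a formyl group. C6 carries the methyl ester group and stands in a double bond to C8. A lactone bridge spans the ring, with O7 attached to C4 and the carbonyl carbon C5 attached to C9. On the right stand a six-membered ring with two double bonds, still carrying the ester, methyl and formyl groups, and carbon dioxide, built from C5, O7 and the carbonyl oxygen. Two bonds break, C9-C5 and C4-O7. C6-C4 and C9-C8 each rise to a double bond, C8-C6 drops to a single bond, and O7-C5 rises to a double bond.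

The step drawn here, read from left to right, is a retro-Diels-Alder loss of carbon dioxide from the bicyclic adduct of a 2-pyrone and an alkene.

From the structures the forecaster guessed a barrier, a length for each breaking bond and a position for the transition state. The forecaster reasoned that the ester group on C6 should conjugate with the partial pi system of the transition state. That conjugation was thought to lower the cost of loosening both bridge bonds. The forecaster judged that the conjugated diene and the free carbon dioxide should make the step strongly exothermic, and that this should pull the transition state toward the reactant side. It reasoned that both bonds would still have to stretch, so it concluded that the transition state should be central. The forecaster thought that C4-O7 would be stretched less than C9-C5, because a more polar bond would be easier to lengthen and would still be partly held by the developing carbonyl, but the first reason runs backwards, since being easier to lengthen argues for more stretch, not less.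

Now the height of the climb. Unless something else is named, an energy here is an electronic energy at ωB97M-V/def2-TZVP on geometries from B3LYP-D3(BJ)/def2-SVP in the gas phase, and a barrier is counted from the minimum at the reactant end of the path. The step comes with a reaction energy of -5.5 kcal/mol in electronic energy between the minima at the two ends of the path at ωB97M-V/def2-TZVP//B3LYP-D3(BJ)/def2-SVP in the gas phase. With the saddle point and the minima on both sides kept as optimised at B3LYP-D3(BJ)/def2-SVP, the barrier in electronic energy above the minimum at the reactant end of the path in the gas phase comes to 32.5 kcal/mol at B3LYP-D3(BJ)/def2-SVP, 31.7 kcal/mol at B3LYP/6-31G(d), 31.7 kcal/mol at B3LYP-D3(BJ)/6-31G(d), 37.8 kcal/mol at PBE0-D3(BJ)/def2-SVP and 38.9 kcal/mol at ωB97M-V/def2-TZVP. The blind forecast of 33.0 kcal/mol for the barrier in electronic energy above the minimum at the reactant end of the path at ωB97M-V/def2-TZVP//B3LYP-D3(BJ)/def2-SVP in the gas phase was 5.9 kcal/mol too low.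

Next, the geometry of the two bridge bonds. The optimised structures have C9-C5 measuring 1.53 Å at the reactant end of the path and then C9-C5 measuring 1.82 Å at the transition state. The forecast of 2.25 Å for C9-C5 was 0.43 Å too long. On the oxygen side of the bridge, the calculation has C4-O7 measuring 1.45 Å at the reactant end of the path and then C4-O7 measuring 2.14 Å at the transition state. The forecast of 2.10 Å for C4-O7 was 0.04 Å too short, which counts as a hit. The guess that C4-O7 would be stretched less than C9-C5 did not hold: C4-O7 is stretched more.

Now the bonding at the saddle point. The charges are IAO charges and the bond orders are of Wiberg's kind, in the IAO basis, at B3LYP-D3(BJ)/def2-SVP. The two breaking bonds appear as C9-C5 with a bond order of 0.55 at the transition state and C4-O7 with a bond order of 0.28. Within the ring stand C9-C8 with a bond order of 1.31, C6-C4 with a bond order of 1.38 and C8-C6 with a bond order of 1.37. The departing fragment has O7-C5 with a bond order of 1.50. The path runs in one stage. Along the path C4-O7 changes before C9-C5. C9-C5 has made 41% of its change in bond order at the transition state, and C4-O7 has made 69% of its change in bond order. The two breaking bonds have made 55% of their change in bond order on average. The blind forecast that the transition state would be central holds: the saddle point is central.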